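Which groups sit on the atoms that react? The left side is `C[SiH:5](C)[C:6](c1c(F)c(F)c(F)c(F)c1F)=[O:9]`. Its carbonyl carbon C6 is double-bonded to O9 and has two further partners: the silicon Si5 and a pentafluorophenyl group. In that group a six-membered carbon ring is attached to C6 through one ring carbon, and each of the other five ring carbons bears one fluorine atom. Si5 carries two methyl groups and one hydrogen besides its bond to C6.

What stands on the right side? It is `C[SiH:5](C)[O:9][C:6]c1c(F)c(F)c(F)c(F)c1F`. Here O9 links Si5 to C6, in a chain of silicon, oxygen and carbon. C6 has two neighbours, O9 and the pentafluorophenyl group, and bears no hydrogen: it is a carbene carbon. Both sides hold the same atoms in different connections, so the two molecules are isomers, and neither is drawn with a formal charge.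

As drawn, from left to right, this step is a 1,2-shift of silicon from carbon to oxygen in an acylsilane.

Which bonds are new on the product side, and which are gone? Si5-O9 forms; the left side has no bond between these two atoms. Si5-C6 breaks. C6-O9 drops to a single bond.

How many partners does each of the two atoms of the carbonyl group have on each side? O9 has one partner on the left, C6, and two on the right, C6 and Si5. C6 has three partners on the left and two on the right.

The comparison is of electronic energies in the gas phase; one set of geometries, optimised at B3LYP-D3(BJ)/def2-SVP, serves both levels; by reaction energy is meant the difference between the reactant and the product, each at its lowest located minimum. This step's reaction energy is 23.1 kcal/mol at M06-2X/def2-TZVP and 23.8 kcal/mol at ωB97M-V/def2-TZVP: a shift of +0.7 kcal/mol. In this class, with 105 steps counted, the median shift is +0.6 kcal/mol and eight of ten fall between +0.3 kcal/mol and +0.8 kcal/mol; this step is among those counted and lies inside that span. For a further step of this class, the reaction energy at ωB97M-V/def2-TZVP is estimated as the one at M06-2X/def2-TZVP plus 0.6 kcal/mol, with a margin of 0.3 kcal/mol (how far the span above reaches from its median); what the margin covers is the shift's spread among the counted steps, not the error of either level. For this step the rule yields 23.1 kcal/mol plus 0.6 kcal/mol, that is 23.7 kcal/mol; at ωB97M-V/def2-TZVP the calculation gives 23.8 kcal/mol, 0.1 kcal/mol away, inside the margin.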